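Start with the ring of five reacting atoms at the saddle point of this step, and read them off the reaction as drawn: `N#CC[N:5]=[N+:7]=[N-:2].C[C:4](C1CC1)=[CH2:9]>>C[C@:4]1(C2CC2)[N:5](CC#N)[N:7]=[N:2][CH2:9]1`. Which atoms are they? Three come from the azide: N5, which carries the cyanomethyl group, then N7 in the middle, with its formal plus charge, and N2 at the end of the chain, with its formal minus charge. The other two come from the alkene: C4, which carries a methyl group and a cyclopropyl group, and C9, the methylene end.

Now look at the right-hand side of the arrow. What is joined to what? N5 is bonded to C4, and N2 is bonded to C9. So two new bonds form, N5-C4 and N2-C9, one at each end of the azide chain, and each alkene carbon gains one nitrogen as a neighbour.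

And what becomes of the multiple bonds you started with? C4-C9 drops to a single bond, and N5-N7 drops to a single bond as well. N7-N2 is drawn as a double bond on both sides of the arrow. The product as drawn bears no formal charge on any atom, so the plus on N7 and the minus on N2 are gone.

What do you end up with? You get a five-membered ring that runs C4, N5, N7, N2, C9 and back to C4. C4 now has four different neighbours: the methyl group, the cyclopropyl group, N5 and C9. The cyanomethyl group stays on N5, and the cyclopropane ring comes through the arrow as drawn.

How high is the pass over this step?

Each number in a solvent rests on single points at the gas-phase geometries, in electronic energy at B3LYP-D3(BJ)/def2-SVP, and is set against the gas phase; the barrier is counted from the complex of the two partners; up to 0.5 kcal/mol counts as about the same.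

The calculation arrives at a barrier of 16.5 kcal/mol in the gas phase.

In the conductor-like model acetonitrile raises the barrier by 0.4 kcal/mol and toluene raises it by 0.3 kcal/mol: both count as about the same as in the gas phase.

In SMD acetonitrile lowers the barrier by 0.1 kcal/mol and toluene lowers it by 0.4 kcal/mol: both count as about the same as in the gas phase.

The two continuum models part most for toluene: SMD gives a barrier 0.7 kcal/mol lower than the conductor-like model.

The charges are IAO charges.

The labelled atoms are the three azide nitrogens N5, N7 and N2 and the two alkene carbons C4 and C9, where N5-C4 and N2-C9 form and where N5-N7 and C4-C9 drop to single bonds.

Signs aside, the labelled atoms bear 0.19 e less charge at the transition state than at the reactant end of the path.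

Take 100 steps computed alike whose labelled atoms bear over 0.10 e less charge, signs aside, at the transition state: acetonitrile in the conductor-like model lowers the barrier in 31 of them, leaves it about the same in 36 and raises it in 33; this step is among the 36 with about the same barrier; in SMD acetonitrile leaves this step's barrier about the same.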